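The groups at the reacting atoms can be read from the drawing: `C=[C:1]([CH:3]=[O:7])[NH:6]C>>C=[C:1]1[O:7][CH:3]1[NH:6]C`. In this step a carbon-nitrogen bond forms, a carbon-oxygen bond forms, a carbon-nitrogen bond breaks and a carbon-oxygen double bond becomes a single bond; the steps of its class, steps that start from one molecule, taken from two public data sets and computed anew, all share this pattern of bonds between the same elements. Of a structure only the changing bonds, and which of them have an atom in common, decide on membership; 9 non-hydrogen atoms is the largest member's size. C1 is an alkene carbon: it carries a methylene end through its double bond, and it also carries the aldehyde group through C3 and the methylamino group through N6. C3 is the aldehyde carbon, with one hydrogen and a double bond to O7. N6 is a secondary amine nitrogen, with one hydrogen and a methyl group. The aldehyde group and the amine group are on the same carbon, and C3 and N6 have no bond between them. In this step the nitrogen passes from one carbon to its neighbour: N6-C1 breaks and N6-C3 forms. The oxygen gains a second carbon: C1-O7 forms, and C3-O7 drops to a single bond. At the saddle point the reacting atoms C1, N6, C3 and O7 make a ring of four atoms. The product is an oxirane with C1, C3 and O7 in a new ring of three atoms. C1 now bears the ring oxygen and an exocyclic methylene end, and C3 bears the methylamino group and one hydrogen. Both barriers are electronic energies in the gas phase, counted from the minimum at the reactant end of the path, on geometries from B3LYP-D3(BJ)/def2-SVP. At B3LYP-D3(BJ)/def2-SVP this step's barrier is 92.4 kcal/mol, at ωB97M-V/def2-TZVP 90.8 kcal/mol: a move by -1.6 kcal/mol. The class's own record, 109 steps computed alike: a median move of -2.7 kcal/mol, eight of ten from -5.6 kcal/mol to +1.6 kcal/mol: this step lies inside that span. The class's median move, -2.7 kcal/mol, is smaller than the allowance, so it is the allowance that counts; for a next step of this class computed alike, add the class's median to its barrier at B3LYP-D3(BJ)/def2-SVP and allow 4.3 kcal/mol either way for the barrier at ωB97M-V/def2-TZVP: it held in eight of ten or more of these steps. Left as it stands, this step's 92.4 kcal/mol at B3LYP-D3(BJ)/def2-SVP lies 1.6 kcal/mol from its barrier at ωB97M-V/def2-TZVP; adding the median gives 89.7 kcal/mol and leaves 1.1 kcal/mol: within the allowance. This step is one of the 109 steps counted.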